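`FC(F)(F)c1ccc([N:7]=[N+:4]=[N-:5])cc1.C/[CH:6]=[CH:2]/C>>C[C@H:6]1[N:7](c2ccc(C(F)(F)F)cc2)[N:4]=[N:5][C@@H:2]1C`

`C[Si](C)(C)[N:7]=[N+:4]=[N-:5].C/[CH:6]=[CH:2]/C>>C[Si](C)(C)[N:7]1[N:4]=[N:5][C@H:2](C)[C@H:6]1C`

The two reactions drawn here belong to one class: read from left to right, each is a 1,3-dipolar cycloaddition of an azide to an alkene.

Both the 4-(trifluoromethyl)phenyl member and the trimethylsilyl member take the same alkene, trans-butene, whose double bond joins C6 and C2, with one methyl group on each of these two carbons. The other partner in both is an organic azide, a chain of three nitrogen atoms: N7 carries the substituent, N4 in the middle carries a formal positive charge, and N5 at the free end carries a formal negative charge. Two bonds form in each reaction: N7-C6 and N5-C2. No bond breaks outright in the drawing, and no atom leaves. C6-C2 drops to a single bond, and N7-N4 drops to a single bond; the drawn product has a double bond between N4 and N5. Each product is a triazoline, a five-membered ring running through N7, N4, N5, C2 and C6, with a methyl group and a hydrogen on each of C2 and C6. The one group that is changed sits on N7, directly on an atom that gains a bond. In the 4-(trifluoromethyl)phenyl member, N7 is bonded to a carbon of a benzene ring, and the trifluoromethyl group stands para to that carbon. In the trimethylsilyl member, N7 is bonded to a silicon atom carrying three methyl groups. In each product this group remains on N7, now a ring atom bonded to N4 and C6.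

The energies in both media rest on the geometries optimised in the gas phase; every barrier below is an electronic energy at B3LYP-D3(BJ)/def2-SVP; no lower barrier is named where the two lie within 1.0 kcal/mol; either member's barrier starts from the separated molecules.

The barriers in the gas phase are 12.8 kcal/mol for the 4-(trifluoromethyl)phenyl member and 17.8 kcal/mol for the trimethylsilyl member; between the two lies a gap of 5.0 kcal/mol, the 4-(trifluoromethyl)phenyl member being the lower.

In a conductor-like polarizable continuum model of acetonitrile the barrier is 13.5 kcal/mol for the 4-(trifluoromethyl)phenyl member and 19.0 kcal/mol for the trimethylsilyl member; the gap is 5.5 kcal/mol, and the lower barrier is the 4-(trifluoromethyl)phenyl member's.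

The barriers move by +0.7 kcal/mol for the 4-(trifluoromethyl)phenyl member and by +1.2 kcal/mol for the trimethylsilyl member between the gas phase and the conductor-like model of acetonitrile; the gap, the trimethylsilyl member's barrier less the 4-(trifluoromethyl)phenyl member's, goes from +5.0 kcal/mol to +5.5 kcal/mol: a move of 0.5 kcal/mol.

Taking the counted pairs of the class together, 490 pairs of 505 reactions, a single barrier moves by a median of 1.4 kcal/mol, the gap of a pair by a median of 0.5 kcal/mol, signs left aside; eight of ten gaps stay within 1.1 kcal/mol; the order that is called in the gas phase, in 278 pairs, stands in the conductor-like model of acetonitrile in 228, is turned round in none and is too close to call in 50; this pair is among those counted.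

With a further pair of the class in view, what the gap is in the gas phase serves as the estimate in the conductor-like model of acetonitrile, and eight of ten stay within 1.1 kcal/mol of that; the barriers themselves move at least twice as far: 1.4 kcal/mol in the median against 0.5 kcal/mol; none of these numbers says how accurate the continuum model is.

This pair's gap moves by 0.5 kcal/mol, within the allowance of 1.1 kcal/mol; the 4-(trifluoromethyl)phenyl member has the lower barrier in the gas phase and in the conductor-like model of acetonitrile alike: the order holds.

How often such an estimate holds was counted on some computed cases of the class; for further cases it may hold less often.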